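In the reactant `C/[CH:8]=[C:9](/N)[C:1](=[O:6])[NH:5]O` the carbonyl carbon C1 carries the oxygen O6, the nitrogen N5 and the alkene carbon C9. N5 bears a hydroxyl group and a hydrogen. C9 bears an amino group and is joined by a double bond to C8, which holds a methyl group and a hydrogen.

What has to change to reach the product `C[C@@H:8]([C:9](N)=[C:1]=[O:6])[NH:5]O`? There N5, still with its hydroxyl group, sits on C8. So N5-C8 forms and N5-C1 breaks. C9-C8 drops to a single bond, and C1-C9 rises to a double bond. C1 is left with two neighbours, O6 and C9, each drawn with a double bond to it.

Which atoms take part in the passage of the nitrogen from one carbon to the other? They are N5, C1, C9 and C8, and at the saddle point these reacting atoms form a ring of four atoms.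

How high is the climb over this saddle point, and how much does the number move when another level is applied to the same structures? The saddle point and the minima on both sides of it were optimised at B3LYP-D3(BJ)/def2-SVP, and the other levels are single points on those geometries. For all energies, the level is B3LYP-D3(BJ)/def2-SVP in the gas phase and the energies are given in electronic energy, unless something else is named; a barrier is counted from the minimum at the reactant end of the path.

The nearest change of level leaves out the dispersion term only. What does this term do here? The calculation gives the answer that at B3LYP-D3(BJ)/def2-SVP, in electronic energy, the D3(BJ) dispersion term moves the barrier, counted from the minimum at the reactant end of the path, by 0.2 kcal/mol, which counts as about the same.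

Next in line is a different level with a different basis set. What does that step do to the climb? According to the calculation, set against B3LYP-D3(BJ)/def2-SVP, M06-2X/def2-TZVP//B3LYP-D3(BJ)/def2-SVP raises the barrier, counted from the minimum at the reactant end of the path, by 2.4 kcal/mol, both in electronic energy in the gas phase.

One level remains, again on the same optimised structures. Here the calculation finds that set against B3LYP-D3(BJ)/def2-SVP, ωB97M-V/def2-TZVP//B3LYP-D3(BJ)/def2-SVP moves the barrier, counted from the minimum at the reactant end of the path, by 0.6 kcal/mol, which counts as about the same, both in electronic energy in the gas phase.

With the shifts told, what are the barriers themselves? The calculation gives them side by side: on the geometries optimised at B3LYP-D3(BJ)/def2-SVP, the saddle point's and those of the minima on both sides, the barrier in electronic energy above the minimum at the reactant end of the path in the gas phase comes to 61.6 kcal/mol at B3LYP-D3(BJ)/def2-SVP, 61.5 kcal/mol at B3LYP/def2-SVP, 64.0 kcal/mol at M06-2X/def2-TZVP and 62.2 kcal/mol at ωB97M-V/def2-TZVP.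

What of the energy of the product end relative to the reactant end? At the geometry's own level the calculation gives a 26.3 kcal/mol reaction energy in electronic energy between the minima at the two ends of the path at B3LYP-D3(BJ)/def2-SVP in the gas phase. Leaving out the dispersion term, it gives a 25.9 kcal/mol reaction energy in electronic energy between the minima at the two ends of the path at B3LYP/def2-SVP//B3LYP-D3(BJ)/def2-SVP in the gas phase. The next level yields a 22.0 kcal/mol reaction energy in electronic energy between the minima at the two ends of the path at M06-2X/def2-TZVP//B3LYP-D3(BJ)/def2-SVP in the gas phase. The remaining level yields a 21.6 kcal/mol reaction energy in electronic energy between the minima at the two ends of the path at ωB97M-V/def2-TZVP//B3LYP-D3(BJ)/def2-SVP in the gas phase.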